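How high is the barrier of this ring closure, and how far does it differ from one environment to another?

Begin with the ring of five atoms at the transition state, the ring in which the bonds change, and read it off the reaction as drawn: `C[C:9]#[N+:1][O-:2].CC[C:8](C(=O)OC)=[CH2:4]>>CC[C@@:8]1(C(=O)OC)[C:9](C)=[N:1][O:2][CH2:4]1`. Walk around it: C9 to N1, N1 to O2, O2 to C4, C4 to C8, and C8 back to C9. Three of these atoms come from the nitrile oxide, namely C9, N1 and O2, and two come from the alkene, namely C8 and C4. On the left stands the nitrile oxide: a methyl group on C9, a triple bond from C9 to N1, and a single bond from N1 to O2, with a formal plus charge on N1 and a formal minus charge on O2. Its partner is an alkene whose double bond joins C4, a methylene end, to C8, and C8 carries an ethyl group and a methyl ester group.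

Which bonds must change? Two bonds form: C9 joins C8, and O2 joins C4. The oxygen end of the nitrile oxide goes to the methylene end, and its carbon end goes to the carbon that bears the ester. C8-C4 drops to a single bond. C9-N1, triple as drawn on the left, stands as a double bond on the right. The formal charges on N1 and O2 are gone in the product as drawn. C8 now carries four different groups, the ethyl group, the ester group, C9 and C4, so it is a stereocentre, drawn as one configuration. At the transition state of this step, the ester carbonyl group is s-trans to the reacting C8-C4 double bond.

Each number in a solvent rests on single points at the gas-phase geometries, in electronic energy at B3LYP-D3(BJ)/def2-SVP, and is set against the gas phase; the barrier is counted from the complex of the two partners; up to 0.5 kcal/mol counts as about the same. For this step the calculation comes to a barrier of 15.1 kcal/mol in the gas phase. The ester group stays on C8 and the methyl group stays on C9 on both sides of the arrow. In the conductor-like model acetonitrile raises the barrier by 0.7 kcal/mol and toluene raises it by 0.4 kcal/mol: the second counts as about the same as in the gas phase. In SMD acetonitrile raises the barrier by 0.7 kcal/mol and toluene raises it by 0.8 kcal/mol. The conductor-like model and SMD lie within 0.5 kcal/mol of each other in the barrier, for each solvent. Charges are IAO charges. The labelled atoms are C9, N1 and O2 of the nitrile oxide and C8 and C4 of the alkene, and at them C9-C8 and O2-C4 form, C8-C4 drops to a single bond, and C9-N1 goes from triple as drawn to double as drawn. Signs aside, the labelled atoms bear 0.17 e less charge at the transition state than at the reactant end of the path. In every 100 steps computed alike whose labelled atoms bear over 0.10 e less charge, signs aside, at the transition state, acetonitrile in the conductor-like model lowers the barrier in 31, raises it in 33 and leaves it about the same in 36: this step belongs to the 33 with the higher barrier; in SMD acetonitrile raises this step's barrier.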